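`FC(F)(F)[C:2](=[O:8])[O:1][CH2:4][CH2:9]CCl`

The ring of six atoms in which the bonds change runs O1, C2, O8, H9, C9, C4 and back to O1, in the reaction `FC(F)(F)[C:2](=[O:8])[O:1][CH2:4][CH2:9]CCl>>FC(F)(F)[C:2]([OH:8])=[O:1].ClC[CH:9]=[CH2:4]`. As drawn, from left to right, this step is an ester pyrolysis (syn elimination of an acid from a carboxylic or carbonic ester). The left side holds a single molecule, `[O:8]=[C:2]([O:1][CH2:4][CH2:9]CCl)C(F)(F)F`, a trifluoroacetate ester whose alcohol part is a chain of three carbons with chlorine on the terminal carbon. C4 is the methylene carbon attached to the ester oxygen O1, and C9 is the methylene carbon beside it in the chain, the one that bears H9. The right side holds two molecules: `[O:1]=[C:2]([OH:8])C(F)(F)F`, which is trifluoroacetic acid, and `[CH2:4]=[CH:9]CCl`, which is allyl chloride, an alkene of three carbons with its chlorine on the saturated carbon. One bond is new on the product side: H9-O8 forms, and it is the hydroxyl bond of the acid. Two bonds are gone: H9-C9 breaks in the chain, and C4-O1 breaks between the chain and the acid part. C9-C4 rises to a double bond, the alkene of allyl chloride. The two oxygens of the ester group trade roles: O1-C2 rises to a double bond, and C2-O8 drops to a single bond. C2 carries the trifluoromethyl group, and C9 carries the chloromethyl group. For both reaction energies the reactant side's energy is taken off the product side's: a difference between the separate, relaxed molecules of the two sides; the class is one in which one molecule becomes two; geometries, harmonic frequencies and energies are all computed at B3LYP-D3(BJ)/def2-SVP in the gas phase. This step's reaction energy: 22.4 kcal/mol in electronic energy, 19.1 kcal/mol with zero-point energy; the correction is -3.3 kcal/mol. Every vibration keeps some energy even at absolute zero, its zero-point energy; where one molecule splits, some of its vibrations turn into translation and rotation of the two parts, which takes from the product side's zero-point energy. Over all 8,144 computed steps in which one molecule becomes two, whatever their class, none larger than 24 non-hydrogen atoms, the median correction is -3.8 kcal/mol, four in five from -5.0 kcal/mol to -2.4 kcal/mol; where no class is known, take 3.8 kcal/mol off the electronic reaction energy and keep a margin of 1.4 kcal/mol. Within the class, over 226 counted steps, the correction has its median at -3.0 kcal/mol; -3.5 kcal/mol to -2.4 kcal/mol holds four of five; this step's own correction lies inside that range. On a further step of the class the estimate of the reaction energy with zero-point energy is its electronic reaction energy less 3.0 kcal/mol, give or take 0.6 kcal/mol, as far as that range reaches from the median; such a margin covers the correction alone and says nothing of how accurate either reaction energy is. The coarser rule, worked on this step, gives 18.6 kcal/mol where the calculation has 19.1 kcal/mol: 0.5 kcal/mol apart, inside the coarser rule's margin of 1.4 kcal/mol. With the class known, 22.4 kcal/mol less 3.0 kcal/mol comes to 19.4 kcal/mol, which leaves 0.3 kcal/mol to the computed 19.1 kcal/mol, inside the class's margin of 0.6 kcal/mol; on this step the class's rule is the closer of the two.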